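On seeing `Fc1ccccc1[C@@H:2]([F:1])[CH2:6][SiH3:5]>>Fc1ccccc1[CH:2]=[CH2:6].[F:1][SiH3:5]`, the forecaster thought of one cyclic transition state that would carry F1 from C2 over to Si5. The drawing itself gives the atoms. C2 carries F1 and the fluorinated ring. C6 is the neighbouring carbon, and it carries the silyl group around Si5. As drawn, Si5-F1 forms, C2-F1 and Si5-C6 break, and C6-C2 rises to a double bond, so one side of the arrow holds an alkene with the ring still on it and a small silicon fluoride.

The step drawn here, read from left to right, is a four-centre beta-elimination of a 2-substituted ethylsilane.

The forecaster reasoned that the silyl group on C6 and the ring on C2 would both help carry the positive charge building at C2 as C2-F1 stretched. It thought that silicon would accept fluoride readily. The forecaster argued that the ring closing through these four atoms and the strong carbon-fluorine bond would still keep a real barrier in place. The forecaster judged that the help at C2 would bring that barrier beneath the one for an unactivated alkyl fluoride. It guessed a figure for the barrier from these two opposing pulls. The forecaster pictured C2-F1 stretched past its normal length at the transition state, and it pictured Si5-F1 forming at about the same distance. The forecaster concluded that the transition state would stand midway between reactant and product, with bond making and bond breaking about balanced.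

Now to the calculation, starting with the energy. For this, the level is ωB97M-V/def2-TZVP//B3LYP-D3(BJ)/def2-SVP in the gas phase and the energies are given in free energy (harmonic, 1 M), unless something else is named; a barrier is counted from the reactant at its lowest located minimum. Across the whole step, the calculation has a reaction energy in free energy (harmonic, 1 M) between the separate, relaxed molecules of the two sides at ωB97M-V/def2-TZVP//B3LYP-D3(BJ)/def2-SVP in the gas phase that comes to -25.8 kcal/mol.

How high is the climb on the way there? With the saddle point and the minima on both sides kept as optimised at B3LYP-D3(BJ)/def2-SVP, the barrier in free energy (harmonic, 1 M) above the reactant at its lowest located minimum in the gas phase comes to 30.6 kcal/mol at B3LYP-D3(BJ)/def2-SVP, 28.8 kcal/mol at B3LYP-D3(BJ)/6-31G(d), 28.4 kcal/mol at PBE0-D3(BJ)/def2-TZVP, 30.5 kcal/mol at ωB97X-D/def2-TZVP and 28.9 kcal/mol at ωB97M-V/def2-TZVP. The blind forecast of 28.0 kcal/mol for the barrier in free energy (harmonic, 1 M) above the reactant at its lowest located minimum at ωB97M-V/def2-TZVP//B3LYP-D3(BJ)/def2-SVP in the gas phase was 0.9 kcal/mol too low, which counts as a hit.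

Then the geometry, starting at the carbon that gives up its fluorine. The optimised reactant has a C2-F1 distance of 1.41 Å at the reactant end of the path, and the transition state has a C2-F1 distance of 1.94 Å at the transition state. The forecast of 2.05 Å for C2-F1 was 0.11 Å too long, which counts as a hit.

Next comes the silicon side, where the new bond is made. The finished fluoride has an Si5-F1 distance of 1.63 Å at the product end of the path, and the transition state has an Si5-F1 distance of 1.88 Å at the transition state. The forecast of 2.05 Å for Si5-F1 was 0.17 Å too long.

The remaining bond, the one that ties silicon to its carbon, has an Si5-C6 distance of 1.91 Å at the reactant end of the path and then an Si5-C6 distance of 2.06 Å at the transition state.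

How far has each bond come at the saddle point? Charges are IAO charges and bond orders are Wiberg bond orders in the IAO basis, at B3LYP-D3(BJ)/def2-SVP. The transition state has an Si5-F1 bond order of 0.34 at the transition state, an Si5-C6 bond order of 0.59 and a C2-F1 bond order of 0.29. Between the two carbons it has a C6-C2 bond order of 1.27.

Two charges are worth a look, each beside its value in the reactant. For the fluorine on the move, the calculation has a charge of -0.33 e on F1 at the reactant end of the path and then a charge of -0.52 e on F1 at the transition state. For the silicon that receives it, the values are a charge of 0.62 e on Si5 at the reactant end of the path and then a charge of 0.78 e on Si5 at the transition state.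

The last question is how the changes are spread along the path. Along the path the bonds change in one stage. Along the path Si5-C6 lags behind C2-F1. C2-F1 has covered 66% of the way to its product bond order at the transition state, and Si5-C6 has covered 35% of the way to its product bond order. Si5-F1 has covered 47% of the way to its product bond order. On average the three forming and breaking bonds stand at 49% of their change in bond order. The blind forecast that the transition state would be central holds: the transition state is central.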